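`c1csc(/[CH:5]=[CH:2]/[CH:7]=[CH2:1])c1.N#C[C:9]#[CH:4]`

The ring of six reacting atoms at the saddle point runs C1, C7, C2, C5, C9, C4, and it belongs to this step: `c1csc(/[CH:5]=[CH:2]/[CH:7]=[CH2:1])c1.N#C[C:9]#[CH:4]>>N#C[C:9]1=[CH:4][CH2:1][CH:7]=[CH:2][C@H:5]1c1cccs1`. The step drawn here, read from left to right, is a Diels-Alder reaction with an alkyne as the dienophile.

I read the structures now. The diene runs C5, C2, C7, C1, with C2-C5 and C1-C7 drawn double and C7-C2 drawn single. The thiophene ring stands on C5. The alkyne is C4-C9, drawn triple, and the cyano group stands on C9. Two bonds form: C1-C4 and C5-C9. C1-C7 drops to a single bond, C2-C5 drops to a single bond, and C7-C2 rises to a double bond. C4-C9 is triple on the left and double on the right.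

I take the structures from B3LYP-D3(BJ)/def2-SVP. The saddle point and the minima on both sides were optimised there. Every other level I use is a single point on those structures. So I have three questions. How high is the saddle point at the geometry's own level? What does each other level give for it? By how much does each barrier differ from the one at the geometry's own level?

I fix the convention now: energies are given in electronic energy at B3LYP-D3(BJ)/def2-SVP in the gas phase and a barrier is counted from the separated molecules, unless something else is named. I start at the geometry's own level, where the saddle point carries a barrier of 9.5 kcal/mol above the separated molecules, in electronic energy at B3LYP-D3(BJ)/def2-SVP in the gas phase. Staying on the same basis set, the calculation gives a barrier of 18.4 kcal/mol above the separated molecules, in electronic energy at B3LYP/def2-SVP//B3LYP-D3(BJ)/def2-SVP in the gas phase. A further functional on that basis set brings a barrier of 8.4 kcal/mol above the separated molecules, in electronic energy at PBE0-D3(BJ)/def2-SVP//B3LYP-D3(BJ)/def2-SVP in the gas phase. Now I change the basis set, and I write down a barrier of 12.2 kcal/mol above the separated molecules, in electronic energy at B3LYP-D3(BJ)/def2-TZVP//B3LYP-D3(BJ)/def2-SVP in the gas phase. Another functional on this basis set yields a barrier of 17.2 kcal/mol above the separated molecules, in electronic energy at M06-2X/def2-TZVP//B3LYP-D3(BJ)/def2-SVP in the gas phase. The final level, with a basis set of its own, comes with a barrier of 16.8 kcal/mol above the separated molecules, in electronic energy at ωB97X-D/6-311+G(d,p)//B3LYP-D3(BJ)/def2-SVP in the gas phase.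

Now the reaction energies, in the same order. The geometry's own level has a reaction energy that comes to -60.8 kcal/mol between the separate, relaxed molecules of the two sides, in electronic energy at B3LYP-D3(BJ)/def2-SVP in the gas phase. Next comes a reaction energy that comes to -51.7 kcal/mol between the separate, relaxed molecules of the two sides, in electronic energy at B3LYP/def2-SVP//B3LYP-D3(BJ)/def2-SVP in the gas phase. The third entry is a reaction energy that comes to -71.5 kcal/mol between the separate, relaxed molecules of the two sides, in electronic energy at PBE0-D3(BJ)/def2-SVP//B3LYP-D3(BJ)/def2-SVP in the gas phase. The fourth is a reaction energy that comes to -54.5 kcal/mol between the separate, relaxed molecules of the two sides, in electronic energy at B3LYP-D3(BJ)/def2-TZVP//B3LYP-D3(BJ)/def2-SVP in the gas phase. The fifth is a reaction energy that comes to -59.2 kcal/mol between the separate, relaxed molecules of the two sides, in electronic energy at M06-2X/def2-TZVP//B3LYP-D3(BJ)/def2-SVP in the gas phase. I close this list with a reaction energy that comes to -64.0 kcal/mol between the separate, relaxed molecules of the two sides, in electronic energy at ωB97X-D/6-311+G(d,p)//B3LYP-D3(BJ)/def2-SVP in the gas phase.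

That leaves the shifts of the barrier, and I keep the same order. I take the dispersion term on its own: at B3LYP-D3(BJ)/def2-SVP, in electronic energy, the D3(BJ) dispersion term lowers the barrier, counted from the separated molecules, by 8.9 kcal/mol. Now the basis set: from B3LYP-D3(BJ)/def2-SVP to B3LYP-D3(BJ)/def2-TZVP//B3LYP-D3(BJ)/def2-SVP the barrier, counted from the separated molecules, rises by 2.7 kcal/mol; both barriers are in electronic energy in the gas phase. I turn to the next level: from B3LYP-D3(BJ)/def2-SVP to M06-2X/def2-TZVP//B3LYP-D3(BJ)/def2-SVP the barrier, counted from the separated molecules, rises by 7.7 kcal/mol; both barriers are in electronic energy in the gas phase. One level remains: from B3LYP-D3(BJ)/def2-SVP to ωB97X-D/6-311+G(d,p)//B3LYP-D3(BJ)/def2-SVP the barrier, counted from the separated molecules, rises by 7.3 kcal/mol; both barriers are in electronic energy in the gas phase.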